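Reaction: `C[C:9](N)=[O:7].N#[C:5][O:8]N>>C[C:9](N)([O:7][C:5]#N)[O:8]N`. In `C[C:9](N)=[O:7]`, C9 carries a methyl group and an amino group and is double-bonded to O7. In `N#[C:5][O:8]N`, C5 is the carbon of the cyano group and is single-bonded to O8, and O8 carries an amino group on its other side. The product `C[C:9](N)([O:8]N)[O:7][C:5]#N` has four single-bonded neighbours on C9: the methyl group, the amino group, O7 and O8. So the cyano group has moved from O8 to O7, and O8 with its amino group has landed on C9. Reading the bonds off: C9-O8 forms, O7-C5 forms, O8-C5 breaks, and C9-O7 drops to a single bond. The triple bond of the cyano group is drawn on both sides, and the amino groups stay where they were.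

At the saddle point, C9, O7, C5 and O8 make up a ring of four atoms. That saddle point and the minima on both sides were optimised at B3LYP-D3(BJ)/def2-SVP in gas phase; every other level here is a single point on those structures.

Two questions for each level: how high is the barrier, and by how much does it differ from the number at the geometry's own level? Barriers are counted from the separated molecules; unless something else is named they are given in electronic energy, in the gas phase, at B3LYP-D3(BJ)/def2-SVP. For reference, the calculation finds a barrier in electronic energy above the separated molecules at B3LYP-D3(BJ)/def2-SVP in the gas phase that comes to 40.3 kcal/mol.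

The next single point keeps the basis set, and the saddle point there has a barrier in electronic energy above the separated molecules at B3LYP/def2-SVP//B3LYP-D3(BJ)/def2-SVP in the gas phase that comes to 45.2 kcal/mol. Set against B3LYP-D3(BJ)/def2-SVP, B3LYP/def2-SVP//B3LYP-D3(BJ)/def2-SVP raises the barrier, counted from the separated molecules, by 5.0 kcal/mol, both in electronic energy in the gas phase.

The remaining single point has a different name in both of its halves. Here the computed result is a barrier in electronic energy above the separated molecules at M06-2X/def2-TZVP//B3LYP-D3(BJ)/def2-SVP in the gas phase that comes to 44.3 kcal/mol. Set against B3LYP-D3(BJ)/def2-SVP, M06-2X/def2-TZVP//B3LYP-D3(BJ)/def2-SVP raises the barrier, counted from the separated molecules, by 4.0 kcal/mol, both in electronic energy in the gas phase.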